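What can be read off the drawing before any number is asked for? The reactant `C[c:3]1[n:5][cH:7][c:9](N)[nH:4]1` is a five-membered ring with two nitrogens. C3 carries a methyl group and sits between N5 and N4, and N4 carries a hydrogen. C9 carries an amino group and is joined to N4 and to C7. C7 carries a hydrogen and is joined to N5. In the product `[H]/[N:4]=[C:9](\N)[CH:7]1[N:5]=[C:3]1C` a three-membered ring of C3, N5 and C7 remains, and C9 hangs on C7 outside that ring with both its nitrogens. To get there C3-C7 forms and N4-C3 breaks. C3 keeps its bond to N5 throughout.

What would one say from the drawing alone? The forecaster reasoned that the ring gives up its cyclic six-electron stabilisation and that a small ring with a carbon-nitrogen double bond would be costly. It reasoned that the conjugation recovered in the amidine part would not make up for this. From so steep a climb the forecaster concluded that the transition state should be late. The forecaster expected the breaking of N4-C3 to come before the closing of C3-C7, because opening the ring should be what lets C3 swing toward C7. It thought that C7 would have to pyramidalise to take the new bond and that this would trail the stretching of the old one. Since both changes hang on the same migrating atom, the forecaster expected a single continuous stage with no intermediate. The barrier it guessed was a sum of the lost stabilisation and the cost of the small ring.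

Before any of this can be tested, what do the quantities mean? For the energies, the level is B3LYP-D3(BJ)/def2-SVP in the gas phase and the energies are given in electronic energy, unless something else is named; a barrier is counted from the minimum at the reactant end of the path. For the bonds, the bond orders are of Wiberg's kind, in the IAO basis and the charges are IAO charges.

Where do the two bonds stand at the start of the stretch? In the calculation, at 1% of the stretch of the path in which the bonds change the electronic energy at B3LYP-D3(BJ)/def2-SVP in the gas phase is 14.8 kcal/mol above the minimum at the reactant end of the path, with C3-C7 at 2.15 Å (bond order 0.05), N4-C3 at 1.44 Å (1.10).

How high is the top? The path passes over a barrier in electronic energy above the minimum at the reactant end of the path at B3LYP-D3(BJ)/def2-SVP in the gas phase that comes to 93.2 kcal/mol. On the same geometries the second method yields a barrier in electronic energy above the minimum at the reactant end of the path at ωB97M-V/def2-TZVP//B3LYP-D3(BJ)/def2-SVP in the gas phase that comes to 90.8 kcal/mol. As for the height, the blind forecast of 75.0 kcal/mol for the barrier in electronic energy above the minimum at the reactant end of the path at B3LYP-D3(BJ)/def2-SVP in the gas phase was 18.2 kcal/mol too low.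

Where on the stretch is that top found? The transition state lies at 63% of the stretch of the path in which the bonds change. On the question of position, the blind forecast that the transition state would be late does not hold: judged by how far the bond changes have come, the transition state is central.

Which of the two bonds has moved further there? At that point of the molecule, at the transition state, N4-C3 is further along than C3-C7. The midpoints can be asked for as well: N4-C3 is half changed at 46% of the stretch of the path in which the bonds change, and C3-C7 is half changed at 67% of that stretch. Turning to the sequence: the blind forecast that N4-C3 would change before C3-C7 along the path holds: along the path N4-C3 changes before C3-C7.

What does the molecule look like beyond the top, where the three-membered ring is the thing to watch? The computed path shows that at 77% of the stretch of the path in which the bonds change the electronic energy at B3LYP-D3(BJ)/def2-SVP in the gas phase is 84.8 kcal/mol above the minimum at the reactant end of the path, with C3-C7 at 1.72 Å (bond order 0.69), N4-C3 at 2.11 Å (0.21).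

Is there any pause between the two bond changes? The blind forecast that the path would run in one stage holds: along the path the bonds change in one stage.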